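In `C[C:3]1(C)[NH:6][C:1](O)(O)[CH2:2]1>>O[C:1](O)=[CH2:2].C[C:3](C)=[NH:6]`, what becomes of the bonds C3-C2, C1-N6, C1-C2 and C3-N6?

A carbon-carbon bond breaks, a carbon-nitrogen bond breaks, a carbon-carbon single bond becomes a double bond and a carbon-nitrogen single bond becomes a double bond: this pattern the step shares with the other members of its class, steps that start from one molecule, all from two public data sets, all recomputed at one level. In the steps of one class the same bonds change and the same ones share an atom; the members have at most 9 non-hydrogen atoms.

What is the starting molecule? It is an azetidine, a saturated four-membered ring of three carbons and one nitrogen, and all four ring atoms are reacting atoms.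

What sits on those atoms? C1 bears two hydroxyl groups, C2 is a methylene group, C3 bears two methyl groups, and N6 bears one hydrogen and closes the ring back to C1. Neither C1 nor C3 carries a hydrogen.

Which ring bonds are lost? C3-C2 breaks and C1-N6 breaks. These two bonds lie opposite each other in the ring and share no atom. They are the only links between the pair C1 and C2 and the pair C3 and N6, so the one molecule becomes two.

What is new in the products? In `[CH2:2]=[C:1](O)O`, C1-C2 rises to a double bond, with two hydroxyl groups on C1 and two hydrogens on C2. In the imine `C[C:3](C)=[NH:6]`, C3-N6 rises to a double bond, with two methyl groups on C3 and one hydrogen on N6.

One level throughout, B3LYP-D3(BJ)/def2-SVP, gas phase, geometries and harmonic frequencies included; in this class one molecule passes through the saddle point; each barrier is taken from the minimum at the reactant end of the path. At absolute zero the vibrations still hold energy, the zero-point energy; its change up to the saddle point corrects the electronic barrier. This step's barrier is 65.3 kcal/mol in electronic energy and 62.1 kcal/mol with zero-point energy: a correction of -3.2 kcal/mol. Among 77 steps of this class the correction runs from -3.9 kcal/mol to -1.9 kcal/mol in four cases of five, with -3.1 kcal/mol as its median; the step told here lies inside that range. For a further step of the class: its electronic barrier less 3.1 kcal/mol, margin 1.2 kcal/mol: enough in at least four of five counted steps. Tried on this step: 65.3 kcal/mol with 3.1 kcal/mol taken off comes to 62.2 kcal/mol; the calculation gives 62.1 kcal/mol: 0.1 kcal/mol off, inside the margin.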